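`C[CH:3]=[N+:9]=[N-:7].N#CC[C:4]#[CH:6]>>C[C@@H:3]1[N:9]=[N:7][CH:6]=[C:4]1CC#N`

`[CH2:3]=[N+:9]=[N-:7].N#CC[C:4]#[CH:6]>>N#CC[C:4]1=[CH:6][N:7]=[N:9][CH2:3]1`

The two reactions drawn here belong to one class: read from left to right, each is a 1,3-dipolar cycloaddition of a diazo compound to an alkyne.

The methyl member and the hydrogen member use the same alkyne: a terminal alkyne with a cyanomethyl group on C4 and a hydrogen on C6. The partner in each is a diazo compound, with carbon C3 joined to the central nitrogen N9, which carries the plus charge, and N9 joined to the end nitrogen N7, which carries the minus charge. The bond changes are the same in both members. C3-C4 forms and N7-C6 forms; no bond breaks. C3-N9 drops to a single bond, and C4-C6 goes from a triple to a double bond. One group differs, and it stands on C3, an atom that gains a bond: the methyl member has a methyl group there, the hydrogen member a hydrogen. Each product is a neutral five-membered ring of C3, N9, N7, C6 and C4, with a nitrogen-nitrogen double bond, a carbon-carbon double bond and the cyanomethyl group on C4.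

Both levels are asked on one set of geometries, optimised at B3LYP-D3(BJ)/def2-SVP; the numbers compared are electronic energies in the gas phase; both members' barriers are counted from the separated molecules; which barrier is the lower is said only for gaps over 1.0 kcal/mol.

At B3LYP/def2-SVP, the methyl member has a barrier of 15.9 kcal/mol and the hydrogen member one of 17.0 kcal/mol; between the two lies a gap of 1.1 kcal/mol, the methyl member being the lower.

The barriers at B3LYP-D3(BJ)/def2-SVP are 8.9 kcal/mol for the methyl member and 11.5 kcal/mol for the hydrogen member: the methyl member has the lower one, by 2.6 kcal/mol.

The barriers move by -7.0 kcal/mol for the methyl member and by -5.5 kcal/mol for the hydrogen member between B3LYP/def2-SVP and B3LYP-D3(BJ)/def2-SVP; the gap between the two, counted as the hydrogen member's barrier less the methyl member's, changes from +1.1 kcal/mol to +2.6 kcal/mol, by 1.5 kcal/mol.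

Over 327 counted pairs, made of 313 reactions of this class, the same change of level moves a barrier by 6.9 kcal/mol in the median and a pair's gap by 0.7 kcal/mol, sizes without sign; eight of ten gaps move by 1.8 kcal/mol or less; 238 of the pairs have a gap that is called at B3LYP/def2-SVP: at B3LYP-D3(BJ)/def2-SVP the order is kept in 184 of these, turned round in 11 and too close to call in 43; the count holds this pair too.

For a further pair of this class, carry the gap over from B3LYP/def2-SVP to B3LYP-D3(BJ)/def2-SVP unchanged and allow 1.8 kcal/mol, which covers eight cases of ten; a single barrier is another matter: its median move, 6.9 kcal/mol, is at least twice the gap's, 0.7 kcal/mol; these numbers leave aside how near either level comes to the truth.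

The gap of this pair moves by 1.5 kcal/mol, which lies within the 1.8 kcal/mol of eight in ten; and the order stands: the lower barrier is the methyl member's at B3LYP/def2-SVP and at B3LYP-D3(BJ)/def2-SVP.

How often such an estimate holds was counted on some computed cases of the class; for further cases it may hold less often.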